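`N#Cc1cc[c:8](-[c:3]2[n:1][o:6][c:4](=O)[o:5]2)cc1>>N#Cc1cc[c:8]([N:1]=[C:3]=[O:5])cc1.O=[C:4]=[O:6]`

`COc1cc[c:8](-[c:3]2[n:1][o:6][c:4](=O)[o:5]2)cc1>>COc1cc[c:8]([N:1]=[C:3]=[O:5])cc1.O=[C:4]=[O:6]`

Taken from left to right as drawn, the one reaction is a loss of carbon dioxide from a dioxazolone to an isocyanate (the Lossen type) and so is the other.

Common to the 4-cyanophenyl member and the 4-methoxyphenyl member is the five-membered dioxazolone ring on the left-hand side, which runs through C3, N1, O6, C4 and O5 and carries a carbonyl oxygen on C4. A substituted phenyl ring is attached to C3 through its carbon C8. Each left-hand side is this one molecule; each right-hand side is two molecules, an aryl isocyanate and carbon dioxide. In both members one bond forms and three break. The new bond is C8-N1, joining the phenyl ring to nitrogen. The bonds lost are C8-C3, N1-O6 and C4-O5. C3-O5 rises to a double bond, and C3 stands between N1 and O5 in the isocyanate. O6-C4 rises to a double bond as well, and C4 stands between O6 and its carbonyl oxygen in carbon dioxide. The one group changed is the substituent on the phenyl ring: a cyano group in the 4-cyanophenyl member, a methoxy group in the 4-methoxyphenyl member. On the left-hand side it stands para to C8, the ring carbon bonded to C3; on the right-hand side it stands para to C8, now bonded to N1. On neither side is it on or next to an atom whose bonds change.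

The structures of reactants and products were optimised once, at B3LYP-D3(BJ)/def2-SVP, and their harmonic frequencies come from that level too; both reaction energies are defined alike: the difference between the separate, relaxed molecules of the two sides, with the left-hand side subtracted; lower means further towards the negative; at 1.0 kcal/mol or less apart, two reaction energies are too close to call; neither the level nor the medium changes: each number is a reaction energy at B3LYP-D3(BJ)/def2-SVP in the gas phase; free energy is meant at 298.15 K, with each molecule as an ideal gas at 1 atm; both reactions split one molecule into two; the entropy gained with the new free motion enters only the free energy, with a minus sign.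

In electronic energy, -42.8 kcal/mol is computed as the reaction energy of the 4-cyanophenyl member, -38.9 kcal/mol as that of the 4-methoxyphenyl member; the two differ by 3.9 kcal/mol, with the 4-cyanophenyl member the lower.

Taken in free energy, the reaction energy is -56.8 kcal/mol in the 4-cyanophenyl member's case and -53.2 kcal/mol in the 4-methoxyphenyl member's; the 4-cyanophenyl member's reaction energy is the lower of the two, by 3.6 kcal/mol.

The difference, the 4-methoxyphenyl member's reaction energy less the 4-cyanophenyl member's, is itself a reaction energy: that of a formal exchange, the 4-methoxyphenyl member's reaction run forwards and the 4-cyanophenyl member's run backwards.

The shifts from electronic energy to free energy are -14.0 kcal/mol (the 4-cyanophenyl member) and -14.3 kcal/mol (the 4-methoxyphenyl member); that takes the difference from +3.9 kcal/mol to +3.6 kcal/mol: a change of 0.3 kcal/mol.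

Within the class (269 counted pairs from 190 reactions), a pair's difference changes by a median of 0.3 kcal/mol, against 14.1 kcal/mol for a reaction energy alone, both as sizes; in eight pairs out of ten the change is 0.6 kcal/mol or less; a lower member is named in electronic energy in 104 pairs; in free energy that member stays lower in 93, gives way in none, and the call is too close in 11; this pair was itself counted.

Given a further pair from this class, estimate the difference in free energy by the one in electronic energy; eight times out of ten the two lie within 0.6 kcal/mol; in 93 of the 104 ranked pairs the lower member stays the same; one reaction energy alone shifts by 14.1 kcal/mol in the median, at least double the 0.3 kcal/mol of a difference; the 0.6 kcal/mol reflects how the differences scatter, not how accurate the harmonic treatment is.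

In this pair the difference changes by 0.3 kcal/mol, within the rule's 0.6 kcal/mol; the ranking is the same both times: the 4-cyanophenyl member lies lower in electronic energy and in free energy.

How often such an estimate holds was counted on some computed cases of the class; for further cases it may hold less often.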